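At the saddle point of this step the bonds change in a ring of six reacting atoms, and the reaction as drawn names them: `Cl[C:2](=[CH2:3])[CH:7]=[O:5].C1C[CH:9]=[CH:1]O1>>Cl[C:2]1=[CH:7][O:5][C@@H:1]2OCC[C@@H:9]2[CH2:3]1`. The ring runs from O5 through C7, C2, C3, C9 and C1 and closes back on O5. The partner `[CH2:3]=[C:2](Cl)[CH:7]=[O:5]` supplies four of these atoms as an open chain: O5 is the aldehyde oxygen, C7 the aldehyde carbon, C2 the carbon that bears the chlorine, and C3 the methylene end. The partner `[CH:9]1=[CH:1]OCC1` supplies the other two, C9 and C1, the doubly bonded carbons of a five-membered ring. C1 stands next to the ring oxygen, and C9 stands next to a ring methylene group. The open chain carries two double bonds, C7-O5 and C3-C2, joined through the single bond C2-C7, and C9-C1 is the third double bond of the pair. Two bonds form in this step. C3-C9 joins the methylene end to the ring carbon C9, and O5-C1 joins the aldehyde oxygen to C1, so C1 carries two oxygen atoms in the product `Cl[C:2]1=[CH:7][O:5][C@@H:1]2OCC[C@@H:9]2[CH2:3]1`. That product holds one double bond, C2-C7, with the chlorine still on C2. O5 now stands between C7 and C1, and C3 is a methylene group of the new ring, which shares C1 and C9 with the five-membered ring. C1 and C9 each keep one hydrogen and are stereocentres as drawn. The transition state is endo. How high is this saddle point?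

Energies are electronic, at B3LYP-D3(BJ)/def2-SVP; the barrier is counted from the complex of the two partners; each number in a solvent rests on single points at the gas-phase geometries and is set against the gas phase; 0.5 kcal/mol or less counts as about the same. The calculation assigns the step a barrier of 15.2 kcal/mol in the gas phase. The conductor-like model lowers the barrier by 2.7 kcal/mol in acetonitrile and lowers it by 1.3 kcal/mol in toluene. SMD lowers the barrier by 2.5 kcal/mol in acetonitrile and lowers it by 1.0 kcal/mol in toluene. For each solvent the two continuum models, the conductor-like one and SMD, give barriers within 0.5 kcal/mol of each other. Charges are IAO charges. The labelled atoms are O5, C7, C2, C3, C9 and C1 as drawn: C3-C9 and O5-C1 are the new bonds, C7-O5, C3-C2 and C9-C1 drop to single bonds, and C2-C7 rises to a double bond. At the transition state the labelled atoms bear 0.11 e more charge, signs aside, than at the reactant end of the path. Take 100 steps computed alike whose labelled atoms bear over 0.10 e more charge, signs aside, at the transition state: acetonitrile in the conductor-like model lowers the barrier in 64 of them, leaves it about the same in 20 and raises it in 16; this step is among the 64 with the lower barrier; in SMD acetonitrile lowers this step's barrier.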